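In `COC[C@H:7]1[CH:6]=[CH:8][CH:3]=[CH:2]1>>COC[C:7]1=[CH:6][CH:8]=[CH:3][CH2:2]1`, the left-hand structure is a five-membered carbon ring with a methoxymethyl group on C7, and C7 also bears H7, so C7 is the one saturated ring carbon. The other four ring atoms, C6, C8, C3 and C2, each carry one hydrogen. C6-C8 and C3-C2 are drawn as the two double bonds of a cyclopentadiene, and C8-C3 is the single bond between them. C7 has two ring neighbours, C6 and C2, and each is a doubly bonded carbon. The right-hand structure keeps the ring and the substituent, but its saturated carbon is C2, which holds the former H7 beside its original hydrogen, while C7 has become a doubly bonded carbon carrying the methoxymethyl group. Read atom by atom, the two sides differ in the position of one hydrogen: H7 passes from C7 to the neighbouring ring atom C2. So H7-C7 breaks and H7-C2 forms in the same step. The double bonds answer around the ring: C7-C6 rises to a double bond, C8-C3 rises to a double bond, C6-C8 drops to a single bond and C3-C2 drops to a single bond. Both sides are neutral and each holds two ring double bonds, so the product is again a cyclopentadiene, with the substituent now on a diene carbon. The ether oxygen and its methyl group take no part in these changes. What does this passage of H7 cost?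

No structure was relaxed in a solvent: each number there rests on single points at the gas-phase geometries and is set against the gas phase; energies are electronic, at B3LYP-D3(BJ)/def2-SVP, the barrier counted from the minimum at the reactant end of the path; 0.5 kcal/mol or less counts as about the same. For this hydrogen transfer the calculation finds a barrier of 25.0 kcal/mol in the gas phase. For acetonitrile, the conductor-like model lowers the barrier by 0.4 kcal/mol; SMD lowers it by 0.9 kcal/mol: the first counts as about the same as in the gas phase. C2, the receiving atom, starts as a doubly bonded ring carbon bearing one hydrogen. For toluene, the conductor-like model lowers the barrier by 0.2 kcal/mol; SMD lowers it by 0.6 kcal/mol: the first counts as about the same as in the gas phase. C7, the atom that gives up H7, keeps its methoxymethyl group on both sides of the step. Acetonitrile and toluene leave the barrier about where the other does, 0.2 kcal/mol apart, both in the conductor-like model. Charges are IAO charges. The named atoms are the five ring carbons C7, C6, C8, C3 and C2 and the migrating hydrogen H7; at them H7-C7 breaks, H7-C2 forms, C7-C6 and C8-C3 rise to double bonds, and C6-C8 and C3-C2 drop to single bonds. At the transition state the named atoms bear 0.21 e more charge, signs aside, than at the reactant end of the path. Of every 100 steps computed alike whose named atoms bear over 0.10 e more charge, signs aside, at the transition state, acetonitrile in the conductor-like model lowers the barrier in 64, leaves it about the same in 20 and raises it in 16: this step is one of the 20 with about the same barrier; in SMD acetonitrile lowers this step's barrier.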